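In the reactant `C=[C:2]([O-:9])[C:3](=C)[C:6]#[O+]` the carbon C2 carries a terminal methylene group and the negatively charged oxygen O9. Its neighbour C3 carries a second terminal methylene group and the carbon C6, which is drawn with a triple bond to a positively charged oxygen. The formal charges thus sit at opposite ends of one chain, and C2-C3 is the only link between the two parts. The products are `C=[C:2]=[O:9]` and `C=[C:3]=[C:6]=O`, each drawn neutral. Reading from left to right, C2-C3 breaks, and nothing new is joined, so one molecule becomes two. In the drawn structures C2-O9 rises to a double bond and the triple bond from C6 to oxygen drops to a double bond, while C3 and C6 end up in a chain of cumulated double bonds. The step is a fragmentation with a single bond to cleave, and all atoms involved lie next to one another.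

How high is the saddle point of such a cleavage above the reactant minimum, and how much does the answer move when the energy is evaluated with another functional or basis set? As a convention for what comes next, barriers are counted from the minimum at the reactant end of the path; unless something else is named they are given in electronic energy, in the gas phase, at B3LYP-D3(BJ)/def2-SVP. For the geometry's own level the calculation gives a barrier of 2.1 kcal/mol in electronic energy above the minimum at the reactant end of the path at B3LYP-D3(BJ)/def2-SVP in the gas phase. The energy change of the step comes out as a reaction energy of -7.4 kcal/mol in electronic energy between the minima at the two ends of the path at B3LYP-D3(BJ)/def2-SVP in the gas phase. What remains when the dispersion term is left out of the same functional? The calculation then gives a barrier of 1.8 kcal/mol in electronic energy above the minimum at the reactant end of the path at B3LYP/def2-SVP//B3LYP-D3(BJ)/def2-SVP in the gas phase, alongside a reaction energy of -9.2 kcal/mol in electronic energy between the minima at the two ends of the path at B3LYP/def2-SVP//B3LYP-D3(BJ)/def2-SVP in the gas phase. On the part played by that term, at B3LYP-D3(BJ)/def2-SVP, in electronic energy, the D3(BJ) dispersion term moves the barrier, counted from the minimum at the reactant end of the path, by 0.3 kcal/mol, which counts as about the same. The other functional, with its own basis set, is next: the calculation gives a barrier of 0.1 kcal/mol in electronic energy above the minimum at the reactant end of the path at M06-2X/def2-TZVP//B3LYP-D3(BJ)/def2-SVP in the gas phase. For the fragmentation as a whole it gives a reaction energy of -11.8 kcal/mol in electronic energy between the minima at the two ends of the path at M06-2X/def2-TZVP//B3LYP-D3(BJ)/def2-SVP in the gas phase. Set against the starting level, going from B3LYP-D3(BJ)/def2-SVP to M06-2X/def2-TZVP//B3LYP-D3(BJ)/def2-SVP, in electronic energy in the gas phase, lowers the barrier, counted from the minimum at the reactant end of the path, by 2.0 kcal/mol.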